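Question: for the rearrangement of `[CH2:10]=[CH:1][CH2:3][O:11][c:7]1cc[c:6](CC)[cH:8][cH:4]1` to `C=CC[C@@H]1C=C(CC)C=CC1=O` through a boat-shaped transition state, how high is the barrier, how long are the two reacting bonds at the saddle point, and where on the path does the saddle point lie?

The forecaster thought at once of a pericyclic shift of the allyl group from oxygen to the neighbouring ring carbon. As drawn, the allyl group hangs on O11 through C3, and O11 sits on the ring carbon C7. Next to C7 in the ring stands C4, which carries a hydrogen. In the product, C4-C10 is the new bond and O11-C3 is lost. Six atoms make up the ring of the boat: C4, C7, O11, C3, C1 and C10. The ethyl group stands on C6, outside that ring.

The forecaster reasoned that the benzene ring would give up its cyclic conjugation on the way to the dienone, and that this should make the climb costly even for a chair arrangement. It reasoned that the boat would suffer from eclipsing and from poorer overlap between the termini, so the barrier should lie somewhat above that of the chair. The ethyl group was thought to be a spectator that could bring a small lowering at most. For the geometry, the forecaster expected the boat to keep the two carbon termini somewhat further apart than a chair would. It expected the carbon-oxygen bond to be stretched considerably by the time the saddle point is reached. On the position of the transition state the forecaster guessed central.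

Now the calculation, beginning with the geometry. The ether bond starts from O11-C3 measuring 1.42 Å at the reactant end of the path. The optimised saddle point has O11-C3 measuring 2.21 Å at the transition state. For this breaking bond, the forecast of 2.05 Å for O11-C3 came out 0.16 Å too short. The other terminus of the allyl group approaches the ring carbon, and the same structure shows C4-C10 measuring 2.28 Å. The forecast of 2.25 Å for C4-C10 came out 0.03 Å too short, which counts as a hit. Once the bond is made, the path ends with C4-C10 measuring 1.57 Å at the product end of the path.

How far have the two bonds come in electronic terms? A convention is needed here: by bond order is meant the Wiberg bond order in the IAO basis, by charge the IAO charge, at B3LYP-D3(BJ)/def2-SVP. The saddle point carries a bond order of 0.25 for O11-C3 at the transition state and a bond order of 0.34 for C4-C10. Counted as progress, O11-C3 has made 74% of its change in bond order, while C4-C10 has made 36% of its change in bond order. As for the sequence, along the path C4-C10 lags behind O11-C3, and the path has a single stage. The bonds around the ring of six respond as well, with a bond order of 1.47 for C7-O11 at the transition state and a bond order of 1.54 for C3-C1. The oxygen can be followed through its charge, from O11 with a charge of -0.33 e at the reactant end of the path to O11 with a charge of -0.46 e at the transition state. Over both reacting bonds, on average the two forming and breaking bonds stand at 55% of their change in bond order. Regarding the place of the saddle point on the path, the blind forecast that the transition state would be central holds: the transition state is central.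

What remains is the energy. The convention is this: what follows is electronic energy at ωB97M-V/def2-TZVP on geometries from B3LYP-D3(BJ)/def2-SVP in the gas phase wherever nothing else is named, with each barrier counted from the reactant at its lowest located minimum. Between the two ends the calculation finds an 8.4 kcal/mol reaction energy in electronic energy between the separate, relaxed molecules of the two sides at ωB97M-V/def2-TZVP//B3LYP-D3(BJ)/def2-SVP in the gas phase. The climb to the boat comes out as a 45.0 kcal/mol barrier in electronic energy above the reactant at its lowest located minimum at ωB97M-V/def2-TZVP//B3LYP-D3(BJ)/def2-SVP in the gas phase. On that height, the blind forecast of 38.0 kcal/mol for the barrier in electronic energy above the reactant at its lowest located minimum at ωB97M-V/def2-TZVP//B3LYP-D3(BJ)/def2-SVP in the gas phase came out 7.0 kcal/mol too low.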